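When four different alkynes meet the same nitrogen partner, what happens to the barrier, and what changes along with it?

Good question, and the place to begin is the drawing, well ahead of any energy. One partner is the same in all four members: `C=C/[CH:2]=[N+:6](\C)[CH2-:4]`. Read along it and you meet a vinyl group on C2, then a double bond from C2 to N6. N6 bears a methyl group and the formal positive charge. C4 is a methylene end joined to N6, and it bears the formal negative charge. The other partner in the oxazol-2-yl member is `c1coc(C[C:8]#[CH:1])n1`. There C1 is the alkyne end that carries a hydrogen, and C8 is the alkyne carbon that carries a methylene. That methylene holds the oxazol-2-yl ring.

Now put the partners together, as drawn in `C=C/[CH:2]=[N+:6](\C)[CH2-:4].c1coc(C[C:8]#[CH:1])n1>>C=C[C@@H:2]1[N:6](C)[CH2:4][CH:1]=[C:8]1Cc1ncco1`. C2-C8 forms and C4-C1 forms, so two bonds form in the same step and a five-membered ring closes through C2, N6, C4, C1 and C8. C2-N6 drops to a single bond in the product. C8-C1 is drawn triple in the alkyne and double in the ring. The vinyl group stays on C2, and the methylene with its group stays on C8. At the transition state the reacting atoms form a ring of five atoms in all four members.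

What differs, then? Only the group on that methylene, which sits one carbon away from C8. The alkyne of the methoxycarbonyloxy member is `C#CCOC(=O)OC`, that of the ethoxy member is `C#CCOCC`, and that of the methoxymethyl member is `C#CCCOC`. Sort them by the atom that joins the group to the methylene. In the methoxycarbonyloxy and ethoxy members an oxygen does that job, and in the methoxycarbonyloxy member this oxygen also carries a carbonyl carbon. In the oxazol-2-yl and methoxymethyl members a carbon does it. The oxazol-2-yl carbon lies in a five-membered ring between a ring nitrogen and a ring oxygen, while the methoxymethyl group puts one further methylene in front of its oxygen.

From these drawings alone, what would one guess? The forecaster reasoned that the barrier would depend mainly on how electron-poor the alkyne would be. It reasoned that a group pulling density out of the triple bond should lower the barrier, and that this pull would have to reach C8 and C1 through the one methylene. The forecaster judged that the oxygen of the methoxycarbonyloxy member would pull hardest of the four, so it expected that member to have the lowest barrier. The forecaster expected the oxazol-2-yl member second because its ring carbon should be a strong inductive sink. It expected a moderate pull from the plain ether oxygen of the ethoxy member, and it expected that member third. The forecaster expected the highest barrier for the methoxymethyl member because its extra methylene should leave the oxygen almost no hold on the triple bond.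

Time for energies. A word on the numbers: here the level is ωB97M-V/def2-TZVP//B3LYP-D3(BJ)/def2-SVP in the gas phase, energies are told in electronic energy and a barrier is measured from the separated molecules, save where something else is named.

As for the sequence of the four: the blind forecast that the barriers would rise in the order the methoxycarbonyloxy member, the oxazol-2-yl member, the ethoxy member and the methoxymethyl member holds as far as the calculation tells them apart: in rising order of the barrier in electronic energy above the separated molecules at ωB97M-V/def2-TZVP//B3LYP-D3(BJ)/def2-SVP in the gas phase: the oxazol-2-yl member, -3.3 kcal/mol, and the methoxycarbonyloxy member, -3.0 kcal/mol, about the same; the ethoxy member, -0.4 kcal/mol; the methoxymethyl member, 1.6 kcal/mol. The series has a range of 4.9 kcal/mol between the lowest and the highest value of the barrier in electronic energy above the separated molecules at ωB97M-V/def2-TZVP//B3LYP-D3(BJ)/def2-SVP in the gas phase in the series. Beside it stands a range of 5.7 kcal/mol between the lowest and the highest value of the barrier in electronic energy above the separated molecules at B3LYP-D3(BJ)/def2-SVP in the gas phase in the series.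

Which quantity can we hold up against these barriers? Take the reaction energies: in rising order of the reaction energy in electronic energy between the separate, relaxed molecules of the two sides at ωB97M-V/def2-TZVP//B3LYP-D3(BJ)/def2-SVP in the gas phase: the methoxycarbonyloxy member, -86.7 kcal/mol; the oxazol-2-yl member, -85.4 kcal/mol, and the ethoxy member, -84.5 kcal/mol, about the same; the methoxymethyl member, -82.2 kcal/mol.

Does the reaction energy go along with the barrier here?

Among the four members, in every pair that differs in both, the lower barrier in electronic energy above the separated molecules at ωB97M-V/def2-TZVP//B3LYP-D3(BJ)/def2-SVP in the gas phase goes with the lower reaction energy between the separate, relaxed molecules of the two sides; in one further pair the barrier differs though the reaction energy does not.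

Now to the transition state itself. One convention for this part: the charges are IAO charges and the bond orders are of Wiberg's kind, in the IAO basis, at B3LYP-D3(BJ)/def2-SVP. The transition state is early in all four members.

How far have the two new bonds come in each member? C2-C8 has covered 16% of the way to its product bond order at the transition state of the oxazol-2-yl member, and C4-C1 has covered 24% of the way to its product bond order. Then C2-C8 has covered 15% of the way to its product bond order at the transition state of the methoxycarbonyloxy member, and C4-C1 has covered 23% of the way to its product bond order. For the third member, C2-C8 has covered 16% of the way to its product bond order at the transition state of the methoxymethyl member, and C4-C1 has covered 24% of the way to its product bond order. For the fourth, C2-C8 has covered 14% of the way to its product bond order at the transition state of the ethoxy member, and C4-C1 has covered 21% of the way to its product bond order.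

Measure the same bond as a distance in the optimised structures and you find C4-C1 at 2.34 Å at the transition state of the oxazol-2-yl member and C4-C1 at 2.35 Å at the transition state of the methoxycarbonyloxy member. The other two members have C4-C1 at 2.35 Å at the transition state of the methoxymethyl member and C4-C1 at 2.38 Å at the transition state of the ethoxy member.

The charges on the two alkyne carbons are worth reading member beside member. At the hydrogen-bearing end we meet a charge of -0.24 e on C1 at the transition state of the oxazol-2-yl member and a charge of -0.23 e on C1 at the transition state of the methoxycarbonyloxy member. The other pair shows a charge of -0.27 e on C1 at the transition state of the methoxymethyl member and a charge of -0.25 e on C1 at the transition state of the ethoxy member. At the carbon that holds the methylene we find a charge of -0.07 e on C8 at the transition state of the oxazol-2-yl member and a charge of -0.10 e on C8 at the transition state of the methoxycarbonyloxy member, and the other pair has a charge of -0.07 e on C8 at the transition state of the methoxymethyl member and a charge of -0.09 e on C8 at the transition state of the ethoxy member.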